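`FC(F)[CH2:5][OH:3].CC/[CH:4]=[N:8]/C>>FC(F)[CH:5]=[O:3].CC[CH2:4][NH:8]C`

`C1COC([CH2:5][OH:3])O1.CC/[CH:4]=[N:8]/C>>C1COC([CH:5]=[O:3])O1.CC[CH2:4][NH:8]C`

The two reactions shown share their class: either one, taken from left to right as drawn, is an uncatalysed transfer of two hydrogens from an alcohol to an imine.

The single change between the two structures is the group on C5: the difluoromethyl member carries a difluoromethyl group there, and the 1,3-dioxolan-2-yl member a five-membered ring with two oxygens, bonded to C5 through the ring carbon between those oxygens. Left-hand side of each reaction, two molecules: an alcohol, with C5 bearing O3-H3 and H5, and the imine, with C4 double-bonded to N8, an ethyl group on C4 and a methyl group on N8. Right-hand side, two molecules again: an aldehyde, with C5 double-bonded to O3, and a secondary amine, with the former H5 on C4 and the former H3 on N8. For both members alike, the H5-C4 and H3-N8 bonds are new on the right-hand side, and the H5-C5 and O3-H3 bonds are gone. C5-O3 rises to a double bond and C4-N8 drops to a single bond. Position of the changed group: directly on C5, on the left-hand side and the right-hand side alike, and C5 is an atom whose bonds change.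

Reaction energies are ranked with their signs, the more negative being the lower, and not ranked at 1.0 kcal/mol or less apart; right-hand side less left-hand side, taken between the separate, relaxed molecules of the two sides: that is either member's reaction energy; what is compared throughout is the electronic reaction energy at B3LYP-D3(BJ)/def2-SVP; the four numbers rest on the structures optimised in the gas phase.

In the gas phase the reaction energy of the difluoromethyl member is 4.2 kcal/mol and that of the 1,3-dioxolan-2-yl member 2.6 kcal/mol: a difference of 1.6 kcal/mol, and the 1,3-dioxolan-2-yl member lies lower.

The reaction energies in a conductor-like polarizable continuum model of acetonitrile are 5.8 kcal/mol (the difluoromethyl member) and 2.6 kcal/mol (the 1,3-dioxolan-2-yl member); the difference comes to 3.2 kcal/mol, and the lower value belongs to the 1,3-dioxolan-2-yl member.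

Subtracting the difluoromethyl member's reaction energy from the 1,3-dioxolan-2-yl member's gives the energy of a formal exchange: the 1,3-dioxolan-2-yl member's reaction forwards, the difluoromethyl member's backwards.

From the gas phase to the conductor-like model of acetonitrile, +1.6 kcal/mol is the shift of the difluoromethyl member's reaction energy and 0.0 kcal/mol that of the 1,3-dioxolan-2-yl member's; that takes the difference from -1.6 kcal/mol to -3.2 kcal/mol: a change of 1.6 kcal/mol.

Within the class (133 counted pairs from 123 reactions), one reaction energy shifts by 0.6 kcal/mol and a pair's difference by 0.5 kcal/mol (median sizes); in eight pairs out of ten the difference changes by 1.0 kcal/mol at most; ranking is possible in the gas phase for 91 pairs: in the conductor-like model of acetonitrile the ranking comes out the same in 89, opposite in none, too close to call in 2; that count includes this pair.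

For one more pair from the class, the difference in the gas phase serves as the estimate in the conductor-like model of acetonitrile, to within 1.0 kcal/mol eight times out of ten; the lower member stays the lower in 89 of 91 pairs that can be ranked; single reaction energies are shifted more, but less than twice as much: 0.6 kcal/mol against 0.5 kcal/mol in the median; agreement between the two settings is counted; the accuracy of the continuum model is a separate matter.

For this pair the rule is off by 1.6 kcal/mol, a miss outside the 1.0 kcal/mol that covers eight pairs in ten; in the gas phase as in the conductor-like model of acetonitrile, the lower reaction energy belongs to the 1,3-dioxolan-2-yl member.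

How often such an estimate holds was counted on some computed cases of the class; for further cases it may hold less often.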